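Student: How high does the barrier come out when the imine-bearing carbon of this nitrone moves from nitrogen to the neighbouring carbon, and what does the saddle point look like?

Tutor: Let me begin where a forecaster began who saw only the drawn structures and no number. The forecaster pictured a shift of one group between two neighbouring atoms, with the migrating carbon expected to bridge both at the top of the path. Before I go on with that reasoning, here is what the drawing itself says. The reactant is `[H]/N=[C:2](\C)[N+:5]([O-:1])=[C:3](C)C`. In it N5 carries a formal positive charge, O1 a formal negative one, and N5 is joined to three of the labelled atoms: to O1, to C3 by a double bond, and to C2. C2 bears a methyl group and an imine nitrogen with its hydrogen. C3 bears two methyl groups. The product is `[H]/N=[C:2](\C)[C:3](C)(C)[N:5]=[O:1]`, a neutral molecule as drawn. Between the two drawings C2-N5 breaks and C3-C2 forms. In the same step C3-N5 drops to a single bond and N5-O1 rises to a double bond.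

Now the rest of the forecast. The forecaster reasoned that a trigonal migrating carbon could spread its pi electrons and the imine lone pair into the bridging position, and that this should make the bridge cheaper than for a saturated group. It reasoned that the two methyl groups on the receiving carbon would steady positive charge building there, and that they would also keep the new bond long. Against this, the forecaster argued that the bridge should give up the delocalisation of the dipolar unit while the new carbon-carbon bond was still weak, so the climb was expected to be costly. The forecaster thought that one sigma bond would be traded for another of like strength. From this the forecaster concluded that both partial bonds should be stretched to a like degree, and that the saddle point should lie in the middle of the path.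

On to the optimised structures, starting with geometry. Three of the four labelled atoms, C2, C3 and N5, make up the ring at the saddle point, while O1 stays outside it. The new bond comes as C3-C2 at 1.96 Å at the transition state, on its way to C3-C2 at 1.54 Å at the product end of the path. On this distance, the blind forecast of 2.10 Å for C3-C2 at the transition state came out 0.14 Å too long, which counts as a hit. The bond that is given up starts as C2-N5 at 1.47 Å at the reactant end of the path and is found as C2-N5 at 1.71 Å at the transition state. The forecast of 1.90 Å for C2-N5 came out 0.19 Å too long.

Lengths tell only part of how far a bond has gone, and for the other part a convention is needed: the bond orders are of Wiberg's kind, in the IAO basis and the charges are IAO charges, at B3LYP-D3(BJ)/def2-SVP. By that measure the bridge holds C3-C2 with a bond order of 0.39 at the transition state and C2-N5 with a bond order of 0.55. The two bonds that only change order appear as N5-O1 with a bond order of 1.45 and C3-N5 with a bond order of 1.19. Set against the two ends of the path, C3-C2 stands at 41% of its change in bond order, and C2-N5 stands at 40% of its change in bond order. As to where the saddle point lies along the way, the blind forecast that the transition state would be central holds: this is a central transition state.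

What remains is your first question, the height. One convention before any energy: the level is ωB97M-V/def2-TZVP//B3LYP-D3(BJ)/def2-SVP in the gas phase and the energies are given in electronic energy, unless something else is named; a barrier is counted from the minimum at the reactant end of the path. The two ends of the path are separated by a reaction energy in electronic energy between the minima at the two ends of the path at ωB97M-V/def2-TZVP//B3LYP-D3(BJ)/def2-SVP in the gas phase that comes to 4.5 kcal/mol. For the climb to the three-membered bridge the calculation gives a 49.2 kcal/mol barrier in electronic energy above the minimum at the reactant end of the path at ωB97M-V/def2-TZVP//B3LYP-D3(BJ)/def2-SVP in the gas phase. Concerning that height, the blind forecast of 40.0 kcal/mol for the barrier in electronic energy above the minimum at the reactant end of the path at ωB97M-V/def2-TZVP//B3LYP-D3(BJ)/def2-SVP in the gas phase came out 9.2 kcal/mol too low.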